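`C[c:4]1[cH:3][cH:2]c(=O)o[cH:6]1.FC(F)(F)[C:8]#[CH:1]`

To see which bonds among C2, C8, C6 and C1 have to be made and which broken, start from the drawing: `C[c:4]1[cH:3][cH:2]c(=O)o[cH:6]1.FC(F)(F)[C:8]#[CH:1]>>C[C:4]1=[CH:3][C@@H:2]2C(=O)O[C@H:6]1[CH:1]=[C:8]2C(F)(F)F`. The step drawn here, read from left to right, is a Diels-Alder reaction of a 2-pyrone with an alkyne. Two bonds have to be made, C2-C8 and C6-C1, and none has to be broken.

The pyrone, `C[c:4]1[cH:3][cH:2]c(=O)o[cH:6]1`, is a ring of six atoms: five carbons and one oxygen, with a carbonyl group on a carbon beside that oxygen. Going round from the carbonyl carbon, the ring runs through C2, C3, C4 and C6 to the oxygen. A methyl group stands on C4, and C2, C3 and C6 each carry one hydrogen. The alkyne, `[CH:1]#[C:8]C(F)(F)F`, has its triple bond between C8, which bears a trifluoromethyl group, and C1, which bears one hydrogen.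

The product, `C[C:4]1=[CH:3][C@@H:2]2C(=O)O[C@H:6]1[CH:1]=[C:8]2C(F)(F)F`, is a bicycle with C2 and C6 as bridgeheads. Three bridges link them: C3 and C4, C8 and C1, and the carbonyl carbon with the oxygen. C2-C3 drops to a single bond, and C4-C6 drops to a single bond. C3-C4 rises to a double bond. C8-C1 drops from a triple to a double bond.

The energies are electronic, in the gas phase; the geometries come from B3LYP-D3(BJ)/def2-SVP and stay the same at both levels; a reaction energy is the difference between the separate, relaxed molecules of the two sides. The reaction energy of this step is -43.3 kcal/mol at M06-2X/def2-TZVP, -47.7 kcal/mol at ωB97M-V/def2-TZVP; that is a shift of -4.4 kcal/mol. Among the 389 steps counted for this class, the median shift is -4.9 kcal/mol, with eight of ten between -5.9 kcal/mol and -4.3 kcal/mol; this step, one of those counted, lies inside that span. With a further step of this class in hand, the reaction energy at ωB97M-V/def2-TZVP is estimated as the one at M06-2X/def2-TZVP less 4.9 kcal/mol, with a margin of 1.0 kcal/mol (how far that span reaches from its median); that margin is on the change of level alone. On this step: -43.3 kcal/mol less 4.9 kcal/mol gives -48.2 kcal/mol; the calculation at ωB97M-V/def2-TZVP has -47.7 kcal/mol; the two values lie 0.5 kcal/mol apart, inside the margin.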